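`CO[C:6]([CH:4]=[CH2:2])=[CH2:1].C[N:5]=[O:3]>>CO[C:6]1=[CH:4][CH2:2][O:3][N:5](C)[CH2:1]1`

`Cl[C:6]([CH:4]=[CH2:2])=[CH2:1].C[N:5]=[O:3]>>C[N:5]1[CH2:1][C:6](Cl)=[CH:4][CH2:2][O:3]1`

Each of the two reactions drawn here, read from left to right, is a hetero-Diels-Alder reaction of a diene with a heterodienophile.

One change separates the two: the methoxy member has a methoxy group on C6, the chloro member a chloro group on C6. Each member pairs a diene with nitrosomethane. The diene is the four-carbon chain C1, C6, C4, C2, drawn with double bonds C1-C6 and C4-C2; nitrosomethane has a methyl group on N5 and a double bond N5-O3. In both members two new bonds form, C1-N5 and C2-O3, and no pair of atoms loses its bond. C1-C6, C4-C2 and N5-O3 each drop to a single bond, and C6-C4 rises to a double bond. C6 itself gets no new partner; it stands next to C1, the diene end that bonds to nitrogen. Each product is a six-membered ring of N5, C1, C6, C4, C2 and O3, with O3 bonded to N5, the methyl group on N5, and the varied group on C6, one carbon of the C6-C4 double bond.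

Gaps of 1.0 kcal/mol or less are left uncalled; no structure is optimised anew for the other kind of energy: geometries and harmonic frequencies are those of B3LYP-D3(BJ)/def2-SVP; a barrier means, for both members, the height above the separated molecules; the barriers are given at B3LYP-D3(BJ)/def2-SVP, in the gas phase, all of them; 298.15 K and 1 atm, ideal gas, are the conditions of the free energies; two freely moving molecules have become one body at the saddle point, which trades translation and rotation for vibration, and the free energy counts this trade where the electronic energy does not.

In electronic energy the calculation gives 5.0 kcal/mol for the methoxy member and 2.7 kcal/mol for the chloro member; the chloro member's is the lower by 2.3 kcal/mol.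

For the methoxy member the barrier in free energy is 19.9 kcal/mol, for the chloro member it is 17.7 kcal/mol; the chloro member's is the lower by 2.2 kcal/mol.

Between electronic energy and free energy the two barriers move by +14.9 kcal/mol (the methoxy member) and +15.0 kcal/mol (the chloro member); taken as the chloro member's barrier less the methoxy member's, the gap is -2.3 kcal/mol in electronic energy and -2.2 kcal/mol in free energy, a move of 0.1 kcal/mol.

For the 509 pairs counted in this class, which 516 reactions make up, barriers move by 15.2 kcal/mol in the median, gaps by 0.4 kcal/mol, each taken without its sign; in eight of ten pairs the gap moves by 0.7 kcal/mol at most; of the 357 pairs whose gap is called in electronic energy, the order in free energy is the same in 325, the reverse in none and too close to call in 32; the count takes in this pair too.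

When a further pair of the class is taken up, what the gap is in electronic energy serves as the estimate in free energy, and eight of ten stay within 0.7 kcal/mol of that; against a gap's 0.4 kcal/mol, a barrier's own median move is 15.2 kcal/mol: twice as much or more; the 0.7 kcal/mol comes from the spread of the gaps' moves and says nothing of the error of the harmonic treatment.

For this pair the gap's move is 0.1 kcal/mol: within the 0.7 kcal/mol that covers eight cases of ten; the pair's order holds: the chloro member has the lower barrier in electronic energy and in free energy.

How often such an estimate holds was counted on some computed cases of the class; for further cases it may hold less often.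

The electronic barriers are better taken from ωB97M-V/def2-TZVP, which on the same geometries gives 15.1 kcal/mol for the methoxy member and 12.4 kcal/mol for the chloro member.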